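In `Fc1ccc([C:6]#[N+:3][CH2-:7])cc1` the carbon C6 carries a fluorophenyl ring and is triply bonded to N3, which bears a formal positive charge; beside N3 stands the methylene end C7 with a formal negative charge. In `FC(F)(F)[C:8]#[CH:4]` the alkyne carbon C8 carries the trifluoromethyl group, while C4 carries a hydrogen. The product `Fc1ccc([C:6]2=[N:3][CH2:7][CH:4]=[C:8]2C(F)(F)F)cc1` holds a new five-membered ring.

Which bonds must change? C6-C8 forms and C7-C4 forms, which places the trifluoromethyl group next to the carbon bearing the aryl ring. C8-C4 drops to a double bond, and so does C6-N3.

How high is the saddle point of this step, and how does the answer depend on the kind of energy that is quoted? A convention comes before any number: unless something else is named, an energy here is an electronic energy at ωB97M-V/def2-TZVP on geometries from B3LYP-D3(BJ)/def2-SVP in the gas phase, and a barrier is counted from the separated molecules. For the bare climb the calculation finds a barrier in electronic energy above the separated molecules at ωB97M-V/def2-TZVP//B3LYP-D3(BJ)/def2-SVP in the gas phase that comes to 1.2 kcal/mol.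

What does the zero-point energy do to it? With that term included, the step has a barrier in electronic energy with zero-point energy above the separated molecules at ωB97M-V/def2-TZVP//B3LYP-D3(BJ)/def2-SVP in the gas phase that comes to 2.0 kcal/mol.

What is the next kind? The enthalpy of activation is the difference in enthalpy between the saddle point and the starting molecules, thermal contributions included. The computed value is a barrier in enthalpy above the separated molecules at ωB97M-V/def2-TZVP//B3LYP-D3(BJ)/def2-SVP in the gas phase that comes to 1.8 kcal/mol.

And the free energy? Here the same saddle point shows a barrier in free energy (harmonic, 1 atm) above the separated molecules at ωB97M-V/def2-TZVP//B3LYP-D3(BJ)/def2-SVP in the gas phase that comes to 13.7 kcal/mol. As a shift, going from electronic energy to free energy (harmonic, 1 atm) at B3LYP-D3(BJ)/def2-SVP in the gas phase raises the barrier, counted from the separated molecules, by 12.6 kcal/mol.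

How are the low modes handled? With the other treatment one obtains a barrier in free energy (low modes after Grimme, 1 atm) above the separated molecules at ωB97M-V/def2-TZVP//B3LYP-D3(BJ)/def2-SVP in the gas phase that comes to 14.9 kcal/mol.

Which standard state is meant? For the other standard state the step has a barrier in free energy (harmonic, 1 M) above the separated molecules at ωB97M-V/def2-TZVP//B3LYP-D3(BJ)/def2-SVP in the gas phase that comes to 11.8 kcal/mol. Beside it stands a barrier in free energy (low modes after Grimme, 1 M) above the separated molecules at ωB97M-V/def2-TZVP//B3LYP-D3(BJ)/def2-SVP in the gas phase that comes to 13.0 kcal/mol.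

What do other levels give on the same geometries? Set side by side, the barrier in electronic energy above the separated molecules in the gas phase, always with the saddle point and the minima on both sides as optimised at B3LYP-D3(BJ)/def2-SVP, comes to -2.5 kcal/mol at B3LYP-D3(BJ)/def2-SVP, -0.1 kcal/mol at M06-2X/6-311+G(d,p), 2.8 kcal/mol at ωB97X-D/def2-TZVP and 1.2 kcal/mol at ωB97M-V/def2-TZVP. Against the geometry's own level, in electronic energy in the gas phase, the change from B3LYP-D3(BJ)/def2-SVP to M06-2X/6-311+G(d,p)//B3LYP-D3(BJ)/def2-SVP raises the barrier, counted from the separated molecules, by 2.4 kcal/mol. Likewise, in electronic energy in the gas phase, the change from B3LYP-D3(BJ)/def2-SVP to ωB97X-D/def2-TZVP//B3LYP-D3(BJ)/def2-SVP raises the barrier, counted from the separated molecules, by 5.3 kcal/mol.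

What does a surrounding medium do? For acetonitrile, going from the gas phase to the SMD (solvation model based on density) continuum model of acetonitrile at B3LYP-D3(BJ)/def2-SVP, in electronic energy, raises the barrier, counted from the separated molecules, by 1.2 kcal/mol. For toluene, going from the gas phase to the SMD (solvation model based on density) continuum model of toluene at B3LYP-D3(BJ)/def2-SVP, in electronic energy, moves the barrier, counted from the separated molecules, by 1.0 kcal/mol, which counts as about the same.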